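In the reaction `C[SiH:9](C)[C@@H:1]1[CH:2]=[CH:8][CH:4]=[C:3]1C(F)(F)F>>C[SiH:9](C)[C@H:2]1[CH:1]=[C:3](C(F)(F)F)[CH:4]=[CH:8]1`, Si9-C2 has to be made and Si9-C1 has to be broken. The step drawn here, read from left to right, is a [1,5]-sigmatropic shift of a silyl group around a cyclopentadiene ring. The reactant is a ring of five carbon atoms, joined in the order C1, C2, C8, C4, C3 and back to C1. C1 is the one saturated ring atom. It bears one hydrogen and the dimethylsilyl group, attached through Si9, and that silicon carries two methyl groups and one hydrogen of its own. The ring holds two double bonds, C2-C8 and C4-C3. C2, C8 and C4 each bear one hydrogen, while C3 bears the trifluoromethyl group. The two ring neighbours of C1 are therefore different: C3 carries the trifluoromethyl group and C2 carries hydrogen. Si9-C1 breaks and Si9-C2 forms in the same step, and Si9 keeps both methyl groups and its hydrogen. Four ring bonds change order in that step: C2-C8 drops to a single bond, C4-C3 drops to a single bond, C1-C3 rises to a double bond and C8-C4 rises to a double bond. The product `C[SiH:9](C)[C@@H:2]1[CH:8]=[CH:4][C:3](C(F)(F)F)=[CH:1]1` has its saturated ring atom at C2, which now bears the silyl group and one hydrogen, while C1 bears a single hydrogen as a member of a double bond. C3 still bears the trifluoromethyl group, and C1 now stands between it and the silyl-bearing carbon. Barriers from the reactant at its lowest located minimum, in electronic energy, in the gas phase, on geometries optimised at B3LYP-D3(BJ)/def2-SVP. 14.6 kcal/mol at B3LYP/def2-SVP, 14.2 kcal/mol at B3LYP-D3(BJ)/def2-SVP: this step's barrier moves by -0.4 kcal/mol between the two. That move has a median of -0.4 kcal/mol in its class (212 steps computed alike) and runs from -1.1 kcal/mol to +0.4 kcal/mol in eight of ten: this step lies inside that span. Between B3LYP/def2-SVP and B3LYP-D3(BJ)/def2-SVP the class's median move is small, -0.4 kcal/mol: on a next step of this class computed alike it is the allowance that counts: 0.8 kcal/mol around the barrier at B3LYP/def2-SVP with the median added, as in eight of ten or more of these steps. Tried on this step: 14.2 kcal/mol expected, 14.2 kcal/mol found at B3LYP-D3(BJ)/def2-SVP: off by 0.0 kcal/mol, inside the allowance.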